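The groups at the reacting atoms can be read off the reaction as drawn: `C=CC[N:4]=[N+:7]=[N-:6].c1cc(C[C:1]#[CH:5])co1>>C=CC[n:4]1[n:7][n:6][cH:5][c:1]1Cc1ccoc1`. As drawn, from left to right, this step is a 1,3-dipolar cycloaddition of an azide to an alkyne. In the azide, N4 carries the allyl group through its methylene carbon, N7 is the central nitrogen with a formal positive charge, and N6 is the terminal nitrogen with a formal negative charge. In the alkyne, C5 is the terminal carbon and bears one hydrogen, while C1 bears a methylene group that links it to a furan ring. Two bonds form: N4-C1 joins the allyl-bearing nitrogen to the substituted alkyne carbon, and N6-C5 joins the terminal nitrogen to the hydrogen-bearing carbon. N4-N7, N7-N6 and C1-C5, drawn double, double and triple in the reactants, are bonds of the new ring in the product. That ring has five members, three nitrogens and two carbons, with N7 between N4 and N6, and its two carbon substituents stand on the neighbouring atoms N4 and C1. The structures are the gas-phase ones throughout, and a solvent model is laid on them in single-point calculations; one level serves throughout, B3LYP-D3(BJ)/def2-SVP, and the energies are electronic; each barrier stands above the separated molecules. For this step the calculation gives a barrier of 10.9 kcal/mol in the gas phase and of 12.8 kcal/mol in a conductor-like polarizable continuum model of acetonitrile: a change of +1.9 kcal/mol. With 486 steps of this class counted, the barrier shifts by a median of +2.0 kcal/mol, in eight of ten steps by +1.0 kcal/mol to +3.1 kcal/mol; this step, itself counted, lies within that span. If a further step of this class is in question, its barrier in the gas phase plus 2.0 kcal/mol stands for the one in the conductor-like model of acetonitrile; the margin that goes with the estimate is 1.1 kcal/mol, the farthest that the span runs from its median; the margin is on the shift alone, not on how true the continuum model is; at 1.1 kcal/mol the margin is over half of the median's 2.0 kcal/mol: the rule says which way the barrier shifts rather than how far. Taking this step as the case, 10.9 kcal/mol plus 2.0 kcal/mol is 12.9 kcal/mol; in the conductor-like model of acetonitrile the calculation finds 12.8 kcal/mol, so that 0.1 kcal/mol lies between the two, inside the margin; had nothing been added, 1.9 kcal/mol would lie between the two.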